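Two bonds have to break in `CC(C)C[C:2]1=[C:5](Cl)[CH2:7][N:8]=[N:4][CH2:6]1>>CC(C)C[C:2]([C:5](Cl)=[CH2:7])=[CH2:6].[N:8]#[N:4]`: C7-N8 and C6-N4. The ring of the reactant has six atoms, C2, C5, C7, N8, N4 and C6, with a chlorine on C5 and an isobutyl group on C2. Once C7-N8 and C6-N4 are gone, N4 and N8 leave the ring as one molecule, and N4-N8 rises to a triple bond. On the carbon side, C7-C5 rises to a double bond and C2-C6 rises to a double bond, while C5-C2 drops to a single bond.

The step drawn here, read from left to right, is a retro-Diels-Alder loss of dinitrogen from a 3,6-dihydropyridazine to a diene.

The saddle point of this step and the minima on both sides were optimised at B3LYP-D3(BJ)/def2-SVP. Every other level here is a single point on those geometries. Which way does the barrier shift from one level to the next, by how much, and what is the energy of the whole step?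

The reasoning now needs energies. What follows is electronic energy at B3LYP-D3(BJ)/def2-SVP in the gas phase wherever nothing else is named, with each barrier counted from the reactant at its lowest located minimum.

What becomes of the barrier at the first single point, M06-2X/6-311+G(d,p)? Going from B3LYP-D3(BJ)/def2-SVP to M06-2X/6-311+G(d,p)//B3LYP-D3(BJ)/def2-SVP, in electronic energy in the gas phase, raises the barrier, counted from the reactant at its lowest located minimum, by 1.7 kcal/mol. And at the second single point, M06-2X/def2-TZVP, with another basis set on those geometries? Going from B3LYP-D3(BJ)/def2-SVP to M06-2X/def2-TZVP//B3LYP-D3(BJ)/def2-SVP, in electronic energy in the gas phase, raises the barrier, counted from the reactant at its lowest located minimum, by 1.8 kcal/mol.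

With both shifts told, the question turns to the height of the barrier on its own. For the passage of `CC(C)CC1=C(Cl)CN=NC1` through this saddle point on the way to `C=C(Cl)C(=C)CC(C)C` and `N#N`, the barrier in electronic energy above the reactant at its lowest located minimum in the gas phase, always with the saddle point and the minima on both sides as optimised at B3LYP-D3(BJ)/def2-SVP, comes to 11.6 kcal/mol at B3LYP-D3(BJ)/def2-SVP, 13.4 kcal/mol at M06-2X/6-311+G(d,p) and 13.4 kcal/mol at M06-2X/def2-TZVP.

One question remains: what lies between the two ends of the step, the ring on one side and the diene with dinitrogen on the other? Taken from the ring to the diene with dinitrogen, the step has a reaction energy of -28.6 kcal/mol in electronic energy between the separate, relaxed molecules of the two sides at B3LYP-D3(BJ)/def2-SVP in the gas phase. The two sides also carry a reaction energy of -34.1 kcal/mol in electronic energy between the separate, relaxed molecules of the two sides at M06-2X/6-311+G(d,p)//B3LYP-D3(BJ)/def2-SVP in the gas phase. Closing the list of levels stands a reaction energy of -35.5 kcal/mol in electronic energy between the separate, relaxed molecules of the two sides at M06-2X/def2-TZVP//B3LYP-D3(BJ)/def2-SVP in the gas phase.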